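In `COC(OC)[C:1](=[O:5])[N-:2][N+:3]#[C:9]c1ccccc1`, the carbonyl carbon C1 carries a dimethoxymethyl group, and the terminal carbon C9 of the nitrile imine unit carries a phenyl group. The product as drawn is `COC(OC)[c:1]1[o:5][c:9](-c2ccccc2)[n:3][n:2]1`. As drawn, from left to right, this step is a ring closure of an N-acyl nitrile imine to a 1,3,4-oxadiazole.

The reactant is an open chain. The acetal carbon, with its two methoxy groups and its hydrogen, is bonded to C1. C1 holds a double bond to O5 and a single bond to N2. N2 bears the formal negative charge and has two neighbours, C1 and N3. N3 bears the formal positive charge and is drawn with a triple bond to C9. C9 has two neighbours, N3 and a carbon of the phenyl ring, and it carries no hydrogen. The two formal charges sit on adjacent nitrogens, and the molecule as a whole is neutral. The atoms O5, C1, N2, N3 and C9 form an unbranched run of five, with O5 and C9 at its two ends.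

One bond forms in this step: C9-O5 joins those two ends. Reactant and product are isomers, and no bond breaks as drawn. Three bonds change their order. C1-O5 drops to a single bond. N2-C1 rises to a double bond. C9-N3 goes from a triple bond to a double bond. The product is a neutral five-membered ring with no formal charges, in which O5 bridges C1 and C9. The dimethoxymethyl group stands on C1 and the phenyl group on C9.

B3LYP-D3(BJ)/def2-SVP, gas phase, for energies, geometries and harmonic frequencies alike; in this class one molecule passes through the saddle point, and both barriers count from the reactant at its lowest located minimum. The energy that vibrations keep at absolute zero, the zero-point energy, differs between starting point and saddle point: that difference is added. In electronic energy 5.7 kcal/mol, with zero-point energy 5.3 kcal/mol: this reaction's correction comes to -0.4 kcal/mol. Four in five of 97 counted reactions of the class show a correction from -0.5 kcal/mol to -0.3 kcal/mol, median -0.4 kcal/mol. Taking 0.4 kcal/mol off the electronic barrier of each of these reactions gave the one with zero-point energy to within 0.1 kcal/mol in at least four cases in five: the margin to keep. 5.7 kcal/mol less 0.4 kcal/mol leaves 5.3 kcal/mol; computed: 5.3 kcal/mol; the gap, 0.0 kcal/mol, lies inside the margin.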